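How much of the new ring bond exists when this open chain stands at its saddle point?

The step as drawn is `C/[N:1]=[CH:6]/[CH-:8][N+:2]#[C:4]c1ccccc1Cl>>C[n:1]1[cH:6][cH:8][n:2][c:4]1-c1ccccc1Cl`. As drawn, from left to right, this step is a ring closure of a C-imidoyl nitrile ylide to an imidazole.

Which bonds have to change? The drawing has one bond to make and none to break: C4-N1 forms, joining the two ends of a chain that runs C4, N2, C8, C6, N1. The imidazole of the product has a five-membered ring.

What sits on and next to the reacting atoms? N1 carries the methyl group and is drawn double to C6. C4 carries the aryl ring, with its chlorine on the carbon next to the point of attachment, and is drawn triple to N2. N2 has the formal positive charge, and its neighbour C8 has the formal negative charge.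

What else must be redrawn for the ring to close? C6-N1 drops to a single bond. C8-C6 gains double-bond character. C4-N2 goes from a triple bond to a double bond. The open questions are how much of this has happened at the saddle point, and how high that point lies.

How far apart are the two ends there? The optimised structure has C4-N1 measuring 2.58 Å at the transition state, set against C4-N1 measuring 1.38 Å at the product end of the path.

How much bond does that distance amount to? Bond orders are Wiberg bond orders in the IAO basis and charges are IAO charges. The saddle point carries a C4-N1 bond order of 0.18 at the transition state, and C4-N1 has made 9% of its change in bond order.

And the bonds along the chain? Their values are a C6-N1 bond order of 1.70, a C8-C6 bond order of 1.22 and a C4-N2 bond order of 2.16.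

What happens to the charges on the two ends as they meet? The carbon end goes from 0.07 e on C4 at the reactant end of the path to 0.19 e on C4 at the transition state. The nitrogen end goes from -0.32 e on N1 at the reactant end of the path to -0.33 e on N1 at the transition state.

Where does this structure lie between the open chain and the ring? The saddle point is early.

That leaves the energies. Here, unless something else is named, barriers are counted from the minimum at the reactant end of the path and given in electronic energy, in the gas phase, at B3LYP-D3(BJ)/def2-SVP.

How high is the climb to the saddle point? The calculation gives a barrier of 2.3 kcal/mol above the minimum at the reactant end of the path, in electronic energy at B3LYP-D3(BJ)/def2-SVP in the gas phase.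

Where does the step end? The computed path comes out with a reaction energy that comes to -55.1 kcal/mol between the minima at the two ends of the path, in electronic energy at B3LYP-D3(BJ)/def2-SVP in the gas phase. On the same geometries the more reliable ωB97M-V/def2-TZVP gives this step a reaction energy of -64.4 kcal/mol.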